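`CC(=O)[C:3]#[N+:4][O-:6].CS[C:7]#[CH:5]`

An acetyl group sits on C3 of `CC(=O)[C:3]#[N+:4][O-:6]`, joined through its carbonyl carbon, and that group is the only substituent of the three-atom chain C3, N4, O6. C3 is triple-bonded to N4, N4 carries a formal positive charge, and O6, singly bonded to N4, carries a formal negative charge. The other molecule, `CS[C:7]#[CH:5]`, is built around a carbon-carbon triple bond, C5-C7. A methylthio group sits on C7, joined through its sulfur, and C5 carries a single hydrogen. Two bonds form between these molecules. C3-C5 joins the acetyl-bearing carbon to the hydrogen-bearing carbon of the carbon-carbon triple bond, and O6-C7 joins the oxygen end of the chain to the sulfur-bearing carbon. In the same step, the triple bonds C3-N4 and C5-C7 each drop to a double bond, and the formal charges on N4 and O6 disappear. The product, `CS[c:7]1[o:6][n:4][c:3](C(C)=O)[cH:5]1`, has a new five-membered ring made of three carbons, one nitrogen and one oxygen. C7 now bears both sulfur and O6, and C3 bears both the acetyl group and C5.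

The numbers of 42 reactions of our own computing, each, as drawn, a 1,3-dipolar cycloaddition of a nitrile oxide to an alkyne, stand together on a card (a summary in numbers, counted over reactions of one class) of this reaction's class; these reactions all pair a nitrile oxide with a terminal alkyne; of each the card counts the path that bonds the substituted carbon of the alkyne to the oxygen end of the dipole. The level is ωB97M-V/def2-TZVP//B3LYP-D3(BJ)/def2-SVP in the gas phase, the energies are electronic, and a barrier counts from the separated molecules. The barriers on the card centre on a median of 11.2 kcal/mol and, for eight of ten, stay between 8.6 kcal/mol and 14.7 kcal/mol. Estimating each member by the median of all the others gives a mean absolute error of 2.3 kcal/mol, and 50% of the members come out within two kcal/mol. The card's estimate for this reaction, made without it, comes to 11.3 kcal/mol. Computed for this reaction itself, the barrier is 9.9 kcal/mol. Held against the range that eight in ten of the card's barriers fill, this barrier lies inside it. The estimate is 1.4 kcal/mol too high; this miss is smaller than the card's mean error, 2.3 kcal/mol. At the saddle point, for C3-C5 the card's middle eight tenths run from 2.10 Å to 2.21 Å, the card's estimate is 2.16 Å, the calculated length 2.06 Å; for O6-C7 the card's middle eight tenths run from 2.39 Å to 3.02 Å, the card's estimate is 2.68 Å, the calculated length 3.41 Å.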